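How far along its path from reactant to product does the saddle point of this step lie, and where does that place the step among others of its class?

At the reactant end of the path, before any bond has started to change, the reaction as drawn is `COC(OC)[CH2:5][N+:6]#[C-:2]>>COC(OC)[CH2:5][C:2]#[N:6]`. As drawn, from left to right, this step is a rearrangement of an isocyanide to a nitrile.

The reactant `[C-:2]#[N+:6][CH2:5]C(OC)OC` is an open chain. Reading it from the reacting end, C2 is a terminal carbon with a formal negative charge, joined by a triple bond to N6, which carries a formal positive charge. N6 has one further neighbour, the methylene carbon C5, held by a single bond. C5 bears two hydrogens and is attached to one further carbon, and that carbon bears one hydrogen and two methoxy groups. The reacting atoms are therefore three: C5, N6 and C2. N6 and C2 bear no other group at all. The two hydrogens and the carbon with its two methoxy groups sit on C5, and the two oxygens of those groups stand on the carbon next to C5.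

The product `COC([CH2:5][C:2]#[N:6])OC` has the same atoms in a new connection. C5 is now bonded to C2, and N6 is the terminal atom, attached to C2 through the triple bond. The group on C5 is now a cyano group, and the formal charges of the reactant are gone. Reading the two structures side by side, two bonds change: C5-C2 forms and C5-N6 breaks. The triple bond between the nitrogen and the carbon stands on both sides of the arrow as drawn, and it counts neither among the bonds that form nor among those that break. The hydrogens on C5, the neighbouring carbon and the methoxy groups are also the same on both sides. C5 is thus the atom that changes partner: it starts on N6 and ends on C2, while those two stay joined.

The question for the path is how much of the change in C5-C2 and in C5-N6 stands at the saddle point.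

Energies are electronic, at B3LYP-D3(BJ)/def2-SVP in the gas phase, counted from the minimum at the reactant end of the path; how far a bond has come means the share made of its change in Wiberg bond order between the path's two ends. This step's barrier is 44.0 kcal/mol and its reaction energy -20.6 kcal/mol. The saddle point in numbers: C5-C2 1.79 Å (bond order 0.53) and C5-N6 1.81 Å (bond order 0.48). The 195 steps of its class, computed alike, have a median of 61% for how far the two forming and breaking bonds have come at the saddle point, and eight of ten lie between 53% and 62%; here it is 51% on the mean: this step lies under the lower end of that span. Beside two other classes computed alike, from the most downhill on, each with its median reaction energy and the median of how far the bonds have come at its saddle points: a diimide reduction of an alkene, 222 steps: -71.4 kcal/mol, 21%; this step's class, 195 steps: -19.3 kcal/mol, 61%; a Cope rearrangement, 509 steps: -2.0 kcal/mol, 49%. On a next step of this step's class allow for 8 points to either side of the class's median: eight of ten or more of its steps lie within that.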